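`O=[C:8]=[C:1](Cl)Cl.CC[C:5]#[C:6]C1CCC1`

Two new bonds, C1-C6 and C8-C5, have to be made in the reaction `O=[C:8]=[C:1](Cl)Cl.CC[C:5]#[C:6]C1CCC1>>CC[C:5]1=[C:6](C2CCC2)[C:1](Cl)(Cl)[C:8]1=O`. No bond breaks outright: the double bond C1-C8 drops to a single bond, and the triple bond C5-C6 drops to a double bond. The step drawn here, read from left to right, is a [2+2] cycloaddition of a ketene with an alkyne to a cyclobutenone. Partner A is `O=[C:8]=[C:1](Cl)Cl`, which bears C1 and C8, and partner B is `CC[C:5]#[C:6]C1CCC1`, which bears C5 and C6. C1 carries two chlorine atoms and C8 the oxygen atom, while C5 bears an ethyl group and C6 a cyclobutyl ring. The new ring of the product has four members, and its carbonyl group stays in place.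

Do the two new bonds grow at one pace, or has one of them come further at the saddle point? The optimised structure shows 2.85 Å for C1-C6 and 1.76 Å for C8-C5 at the transition state. For comparison, the product has C1-C6 at 1.52 Å at the product end of the path and C8-C5 at 1.49 Å. To put the progress in figures: by bond order is meant the Wiberg bond order in the IAO basis, by charge the IAO charge, at B3LYP-D3(BJ)/def2-SVP. In these terms, the bond order of C1-C6 at the transition state, 0.10, is smaller than that of C8-C5, 0.52. Correspondingly, C1-C6 stands at 10% of its change in bond order at the transition state, and C8-C5 stands at 50% of its change in bond order. At the transition state, C1-C6 is less advanced than C8-C5. The two old multiple bonds appear as C1-C8 with a bond order of 1.43 at the transition state and C5-C6 with a bond order of 2.23. Where on the path does this structure lie? The two forming bonds have made 30% of their change in bond order on average, and the transition state is early.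

Which partner hands electrons to the other? Of the two frontier pairings, the gap from the HOMO of partner A to the LUMO of partner B at B3LYP-D3(BJ)/def2-SVP, 7.6 eV, is larger than the gap from the HOMO of partner B to the LUMO of partner A at B3LYP-D3(BJ)/def2-SVP, 4.1 eV. In the calculation, partner B has given up 0.34 e of charge at the transition state, and partner A has taken up 0.34 e of charge at the transition state. On the carbonyl carbon, the path runs from C8 with a charge of 0.42 e at the reactant end of the path to C8 with a charge of 0.31 e at the transition state.

How high is the climb to this saddle point, and where does the step end? Here the level is ωB97M-V/def2-TZVP//B3LYP-D3(BJ)/def2-SVP in the gas phase, energies are told in electronic energy and a barrier is measured from the complex of the two partners, save where something else is named. The calculation gives a 15.3 kcal/mol barrier at ωB97M-V/def2-TZVP//B3LYP-D3(BJ)/def2-SVP in the gas phase, in electronic energy, above the complex of the two partners. Beyond the saddle point, the step closes with a -53.7 kcal/mol reaction energy at ωB97M-V/def2-TZVP//B3LYP-D3(BJ)/def2-SVP in the gas phase, in electronic energy, between the minima at the two ends of the path.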